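The ring of atoms in which the bonds change is the thing to pin down, and for that the reaction has to stand in front of us: `FC(F)(F)/[CH:4]=[CH:7]/[CH:5]=[CH2:2].N#Cc1cccc([CH:8]=[O:9])c1>>N#Cc1cccc([C@@H:8]2[CH2:2][CH:5]=[CH:7][C@H:4](C(F)(F)F)[O:9]2)c1`. As drawn, from left to right, this step is a hetero-Diels-Alder reaction of a diene with a heterodienophile. At the saddle point the reacting atoms C2, C5, C7, C4, O9 and C8 form a ring of six, and the transition state is endo.

What has to be known about the bonds? The drawing answers that much. C2-C8 forms and C4-O9 forms. C8-O9 drops to a single bond, as do C2-C5 and C7-C4, while C5-C7 rises to a double bond. C4 carries the trifluoromethyl group, and C8 carries the benzene ring with its cyano group.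

A sceptic then asks where the structures come from. The saddle point and the minima on both sides were optimised at B3LYP-D3(BJ)/def2-SVP, and every other level here is a single point on those geometries. The level is B3LYP-D3(BJ)/def2-SVP in the gas phase, the energies are given in electronic energy and a barrier is counted from the separated molecules, unless something else is named. How high is the barrier, then? The starting figure is a barrier that comes to 19.9 kcal/mol in electronic energy above the separated molecules at B3LYP-D3(BJ)/def2-SVP in the gas phase.

Does that figure belong to the step alone, or also to the level? How far apart do the levels lie? Each has to be asked in turn. One single point keeps the basis set and leaves out the dispersion term, and it returns a barrier that comes to 30.1 kcal/mol in electronic energy above the separated molecules at B3LYP/def2-SVP//B3LYP-D3(BJ)/def2-SVP in the gas phase. A second keeps the dispersion term and changes the basis set, with a barrier that comes to 19.0 kcal/mol in electronic energy above the separated molecules at B3LYP-D3(BJ)/6-31G(d)//B3LYP-D3(BJ)/def2-SVP in the gas phase. A third brings a different functional and a different basis set, and there the calculation has a barrier that comes to 26.4 kcal/mol in electronic energy above the separated molecules at ωB97X-D/6-311+G(d,p)//B3LYP-D3(BJ)/def2-SVP in the gas phase.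

The same question applies at the far end of the step. What separates the product from the two reactants? The geometry's own level gives a -23.1 kcal/mol reaction energy in electronic energy between the separate, relaxed molecules of the two sides at B3LYP-D3(BJ)/def2-SVP in the gas phase. The single point that leaves out the dispersion term comes with a -15.8 kcal/mol reaction energy in electronic energy between the separate, relaxed molecules of the two sides at B3LYP/def2-SVP//B3LYP-D3(BJ)/def2-SVP in the gas phase. With the changed basis set the value is a -22.6 kcal/mol reaction energy in electronic energy between the separate, relaxed molecules of the two sides at B3LYP-D3(BJ)/6-31G(d)//B3LYP-D3(BJ)/def2-SVP in the gas phase. The remaining level yields a -24.1 kcal/mol reaction energy in electronic energy between the separate, relaxed molecules of the two sides at ωB97X-D/6-311+G(d,p)//B3LYP-D3(BJ)/def2-SVP in the gas phase.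

What remains is to state each shift of the barrier against the geometry's own level, in the same order. Take the dispersion term: at B3LYP-D3(BJ)/def2-SVP, in electronic energy, the D3(BJ) dispersion term lowers the barrier, counted from the separated molecules, by 10.2 kcal/mol. Now the basis set: in electronic energy in the gas phase, the change from B3LYP-D3(BJ)/def2-SVP to B3LYP-D3(BJ)/6-31G(d)//B3LYP-D3(BJ)/def2-SVP moves the barrier, counted from the separated molecules, by 0.9 kcal/mol: the two values count as about the same. One question is still open, the shift for the last single point: in electronic energy in the gas phase, the change from B3LYP-D3(BJ)/def2-SVP to ωB97X-D/6-311+G(d,p)//B3LYP-D3(BJ)/def2-SVP raises the barrier, counted from the separated molecules, by 6.5 kcal/mol.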